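The two reactants are `[CH2:7]=[N+:6]=[N-:1]` and `C/[CH:3]=[CH:5]/[N+](=O)[O-]`. In the three-atom partner a methylene carbon, C7, is joined to the central nitrogen N6, drawn with a positive formal charge, and N6 is joined to the terminal nitrogen N1, drawn with a negative one. In the alkene the two doubly bonded carbons carry different groups: C3 bears a methyl group, C5 bears the nitro group, and the two groups stand trans across the double bond. Both ends of the three-atom partner can bond to either alkene carbon, so there is a fork with two orientations. On the nitro-bearing carbon at carbon path the new bonds are C7-C5 and N1-C3, and the product is `C[C@@H:3]1[N:1]=[N:6][CH2:7][C@H:5]1[N+](=O)[O-]`. On the nitro-bearing carbon at nitrogen path the new bonds are C7-C3 and N1-C5, and the product is `C[C@@H]1CN=N[C@H]1[N+](=O)[O-]`. Each product is a five-membered ring that holds a nitrogen-nitrogen double bond, with the methyl and nitro groups on neighbouring ring carbons. In either orientation the reacting atoms form a ring of five atoms at the saddle point.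

From the structures alone, the forecaster reasoned that the methylene carbon would be the nucleophilic end of its molecule and the terminal nitrogen the electrophilic end. It reasoned that the alkene carbon next to the nitro-bearing one should accept the incoming carbon best. The forecaster pictured negative charge building up on the nitro-bearing carbon, where the nitro group could spread it out. In the other orientation that charge would fall on the methyl-bearing carbon, which the forecaster thought to be out of reach of the nitro group. The forecaster judged that the methyl group would do little to hinder the approach. The forecaster expected that the nitro-bearing carbon at nitrogen path would have the lower barrier, and that the margin would be clear.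

A convention is needed at this point: unless something else is named, an energy here is an electronic energy at ωB97M-V/def2-TZVP on geometries from B3LYP-D3(BJ)/def2-SVP in the gas phase, and a barrier is counted from the separated molecules. As to which barrier lies below the other, the blind forecast that the nitro-bearing carbon at nitrogen path would have the lower barrier holds: the barrier in electronic energy above the separated molecules at ωB97M-V/def2-TZVP//B3LYP-D3(BJ)/def2-SVP in the gas phase on the nitro-bearing carbon at carbon path, 12.9 kcal/mol, is higher than that on the nitro-bearing carbon at nitrogen path, 10.5 kcal/mol. On the size of the difference, the blind forecast of 5.0 kcal/mol for the gap by which the nitro-bearing carbon at nitrogen path would lie below the other, both barriers taken in electronic energy above the separated molecules at ωB97M-V/def2-TZVP//B3LYP-D3(BJ)/def2-SVP in the gas phase, came out 2.6 kcal/mol too large.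

The geometries of the two saddle points come next. The optimised structure of one orientation has lengths of 2.24 Å for C7-C5 and 2.17 Å for N1-C3 at the transition state of the nitro-bearing carbon at carbon path. The other orientation shows lengths of 2.11 Å for C7-C3 and 2.49 Å for N1-C5 at the transition state of the nitro-bearing carbon at nitrogen path. Lengths of a carbon-carbon and a carbon-nitrogen contact are not directly commensurable, and bond orders serve as a common scale; by bond order is meant the Wiberg bond order in the IAO basis, at B3LYP-D3(BJ)/def2-SVP. On that scale C7-C5 has covered 34% of the way to its product bond order at the transition state of the nitro-bearing carbon at carbon path, and N1-C3 has covered 35% of the way to its product bond order. As a pair, at the transition state of the nitro-bearing carbon at carbon path, N1-C3 and C7-C5 are about equally far along. In the rival orientation C7-C3 has covered 42% of the way to its product bond order at the transition state of the nitro-bearing carbon at nitrogen path, while N1-C5 has covered 21% of the way to its product bond order. There, at the transition state of the nitro-bearing carbon at nitrogen path, C7-C3 is further along than N1-C5. Regarding the position along the reaction coordinate, the transition state is early in both paths.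

What about the energy released on ring closure? In the calculation, the reaction energy in electronic energy between the separate, relaxed molecules of the two sides at ωB97M-V/def2-TZVP//B3LYP-D3(BJ)/def2-SVP in the gas phase on the nitro-bearing carbon at nitrogen path, -35.7 kcal/mol, is higher than that on the nitro-bearing carbon at carbon path, -38.8 kcal/mol. At the level of the geometries themselves, the barrier in electronic energy above the separated molecules at B3LYP-D3(BJ)/def2-SVP in the gas phase on the nitro-bearing carbon at carbon path, 9.6 kcal/mol, is higher than that on the nitro-bearing carbon at nitrogen path, 7.1 kcal/mol. Returning to the barriers of the stated convention, the barrier in electronic energy above the separated molecules at ωB97M-V/def2-TZVP//B3LYP-D3(BJ)/def2-SVP in the gas phase of the nitro-bearing carbon at nitrogen path lies 2.4 kcal/mol below that of the nitro-bearing carbon at carbon path. By that measure, the nitro-bearing carbon at nitrogen path is favoured over the nitro-bearing carbon at carbon path, of the paths computed.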